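Notes to self on this cycloaddition. Start with what is drawn. The azide `COC(=O)[N:3]=[N+:7]=[N-:8]` has the ester group on N3. N7 is the central nitrogen with the formal plus, and N8 is the bare terminal nitrogen with the formal minus. The alkene `C/[CH:1]=[CH:4]/CO` is internal and drawn trans: C1 carries a methyl group, C4 carries a hydroxymethyl group, and each of the two carbons keeps one hydrogen. So the two ends of the azide differ, and the two ends of the alkene differ too.

That gives a fork. Path 1 joins N3 to C1 and N8 to C4: `COC(=O)[N:3]=[N+:7]=[N-:8].C/[CH:1]=[CH:4]/CO>>COC(=O)[N:3]1[N:7]=[N:8][C@H:4](CO)[C@H:1]1C`. Path 2 joins N3 to C4 and N8 to C1: `COC(=O)[N:3]=[N+:7]=[N-:8].C/[CH:1]=[CH:4]/CO>>COC(=O)[N:3]1[N:7]=[N:8][C@@H:1](C)[C@@H:4]1CO`. Two bonds form on each path and a five-membered ring closes. C1-C4 drops to a single bond and so does N3-N7, whichever way the pairing goes. The only difference in the drawing is which alkene carbon ends up on the nitrogen with the ester group: the methyl-bearing C1 on path 1, the hydroxymethyl-bearing C4 on path 2.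

What could one say from the structures alone? The forecaster reasoned that the ester group would make the azide electron-poor. It reasoned that the alkene would then donate into the azide, but it mistook N3 for the electrophilic end, which in an azide is the terminal nitrogen, N8. On that mistaken premise, N3 should look for the alkene carbon with the larger share of the donor orbital. The forecaster judged that C1 and C4 would be nearly matched. It thought that the methyl group on C1 would push density onto C4 and that the oxygen of the hydroxymethyl group would leave C1 the poorer donor end. That should put N3 on C4 and N8 on C1, the pairing of path 2. The forecaster argued as well that the hydroxyl group could reach the carbonyl oxygen of the ester group on path 2. It thought that this contact would stabilise that transition structure and would be missing on path 1. The forecaster expected that path 2 would have the lower barrier, and it guessed a definite size for the gap.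

For the energies from here on, the level is ωB97M-V/def2-TZVP//B3LYP-D3(BJ)/def2-SVP in the gas phase, the energies are given in electronic energy and a barrier is counted from the separated molecules, unless something else is named. The blind forecast that path 2 would have the lower barrier holds: the barrier in electronic energy above the separated molecules at ωB97M-V/def2-TZVP//B3LYP-D3(BJ)/def2-SVP in the gas phase on path 2, 16.9 kcal/mol, is lower than that on path 1, 20.0 kcal/mol. On the size of the gap, the blind forecast of 2.0 kcal/mol for the gap by which path 2 would lie below the other, both barriers taken in electronic energy above the separated molecules at ωB97M-V/def2-TZVP//B3LYP-D3(BJ)/def2-SVP in the gas phase, came out 1.1 kcal/mol too small, which counts as a hit.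

Now to the two saddle points, where the reacting atoms form a ring of five atoms on each path. The lengths to read are the two new bonds of each path. Path 1 shows 2.22 Å for N3-C1 and 2.19 Å for N8-C4 at the transition state of path 1. On path 2, N3-C4 at the transition state of path 2, 2.28 Å, is longer than N8-C1, 2.14 Å.

Next, the two barriers side by side. Path 2 is favoured over path 1, of the paths computed. The barrier in electronic energy above the separated molecules at ωB97M-V/def2-TZVP//B3LYP-D3(BJ)/def2-SVP in the gas phase of path 1 lies 3.1 kcal/mol above that of path 2.

How do the two saddle points compare in bond terms? For that, the bond orders are of Wiberg's kind, in the IAO basis, at B3LYP-D3(BJ)/def2-SVP. Start with the balance between the two new bonds: the synchronicity at the transition state of path 1, 0.90, is larger than that at the transition state of path 2, 0.83. Then how far those bonds have come: the mean share of their change in bond order that the two forming bonds have made at the transition state of path 2, 30%, and that at the transition state of path 1, 31%, are about the same. As for the position along the path, the transition state is early in both paths.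

Now the products. The reaction energy in electronic energy between the separate, relaxed molecules of the two sides at ωB97M-V/def2-TZVP//B3LYP-D3(BJ)/def2-SVP in the gas phase on path 2, -36.6 kcal/mol, is lower than that on path 1, -34.7 kcal/mol. One more pair of barriers closes these notes: the barrier in electronic energy above the separated molecules at B3LYP-D3(BJ)/def2-SVP in the gas phase on path 1, 11.9 kcal/mol, is higher than that on path 2, 8.6 kcal/mol.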